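Notes to self on one step, as drawn: `O(C)c1ccc(cc1)C1[C@@H]2[CH2:5][N:1](C)C[C@@H]2ON=1.c12ccccc1C([N:9](C2=O)[O:6])=O>>c1cc(OC)ccc1C1=NO[C@H]2C[N:1]([CH:5][C@@H]12)C.c1cc2c(cc1)C(=O)[N:9](C2=O)[OH:6]`.

The forecaster thought the oxygen radical at O6 should take H5 from C5, a ring methylene next to the amine nitrogen N1. The forecaster saw the structures, the bonds that change, the method and the questions, and no number. The forecaster reasoned that the lone pair on N1 would weaken the bond to H5 once aligned with it. It also expected that lone pair to stabilise the developing radical on C5 by three-electron delocalisation. The forecaster pictured electron density going from the amine to the electron-poor oxyl oxygen. It expected partial positive charge on the amine fragment and partial negative charge on the imide oxygen at the transition state. That polar match should bring the barrier below that of a comparable unactivated carbon position.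

The forecaster argued that the oxygen-hydrogen bond formed should be about as strong as the carbon-hydrogen bond broken, so that the step would be nearly thermoneutral. It expected a nearly central transition state from this. It expected H5-O6 to come out slightly shorter than C5-H5 because that bond is intrinsically shorter. The polar effect should keep the geometry from being very late. For the free energy, the forecaster reasoned that loss of zero-point energy in the transferred hydrogen would lower the barrier. It reasoned that the tightening of soft intermolecular modes would raise it, and it assumed that the two effects would largely offset each other.

Now the calculation.

The drawing shows a hydrogen atom transfer to the phthalimide N-oxyl radical.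

OrbMol v2 (a neural network potential) produced the geometries and energies. The potential approximates ωB97M-V/def2-TZVPD. A small network trained on related steps at the potential's target DFT level corrected the electronic energies.

Counting starts at the partners' complex, with gas-phase free energy (low modes after Grimme, 298 K, 1 atm).

Take the bond that breaks, C5-H5. The calculation shows C5-H5 measuring 1.10 Å at the reactant end and a C5-H5 distance of 1.23 Å at the saddle point. The forecast of 1.27 Å for C5-H5 proved 0.04 Å too long.

H5-O6 is the bond that forms. The computed structure shows H5-O6 of length 1.38 Å at the saddle. The forecast of 1.24 Å for H5-O6 was 0.14 Å too short. Next comes an H5-O6 distance of 1.00 Å at the end of the path.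

Two more bonds have numbers, one on each partner. The amine side shows an N1-C5 separation of 1.45 Å at the reactant end, an N1-C5 distance of 1.40 Å in the transition state and an N1-C5 distance of 1.37 Å at the path's product end. The oxyl side shows N9-O6 measuring 1.25 Å at the start of the path, an N9-O6 distance of 1.32 Å at the transition state and an N9-O6 distance of 1.36 Å at the path's product end.

Energies now. The step has a reaction energy of 10.6 kcal/mol from the first minimum to the last, with the products still together as one complex. At this level, and from complex to complex, that is further uphill than the nearly thermoneutral step the forecaster expected. The climb comes out as a barrier of 18.3 kcal/mol. The blind guess of 8.0 kcal/mol for the barrier lay 10.3 kcal/mol too low. The start is one located arrangement of the partners, in one conformer, which need not be the lowest. The thermal terms were taken from the uncorrected potential.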